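Two bonds have to form in `COC(=O)[C:2]#[N+:4][N-:6]C.N#CC[N:3]=[CH2:8]>>COC(=O)[C:2]1=[N:4][N:6](C)[CH2:8][N:3]1CC#N`: C2-N3 and N6-C8. No bond is drawn as broken outright, but a drawing deserves checking atom by atom.

What does C2 carry on the left? The ester group, and a triple bond to N4, which bears the positive charge. What stands on N6? A methyl group and the negative charge, with a single bond to N4. And the other partner? N3 carries the cyanomethyl group and a double bond to C8, a methylene end.

Which ends pair up? C2 meets N3, and N6 meets C8. N3-C8 drops to a single bond on the right. C2-N4 is drawn triple on the left and double on the right, and N6-N4 is drawn single on both sides. What becomes of the formal charges? As drawn on the right, N4 and N6 are neutral. Do the side groups move? The ester group stays on C2, the methyl group on N6 and the cyanomethyl group on N3. The ring drawn on the right runs C2, N4, N6, C8, N3 and back to C2, five atoms in all.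

As drawn, from left to right, this step is a 1,3-dipolar cycloaddition of a nitrile imine to an imine.

Before any number, the terms. The level is B3LYP-D3(BJ)/def2-SVP in the gas phase and the energies are given in electronic energy, unless something else is named; a barrier is counted from the complex of the two partners. By bond order is meant the Wiberg bond order in the IAO basis, by charge the IAO charge.

Now the distances. How far apart do C2 and N3 stand, and N6 and C8, near the start of the stretch? At 2% of the stretch of the path in which the bonds change the electronic energy at B3LYP-D3(BJ)/def2-SVP in the gas phase is 4.0 kcal/mol above the complex of the two partners, with C2-N3 at 2.63 Å (bond order 0.05), N6-C8 at 2.65 Å (0.07).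

Where, then, does the transition state lie? The transition state comes at 27% of the stretch of the path in which the bonds change. What has become of the bond orders of the two forming bonds there? The two forming bonds have made 19% of their change in bond order at the transition state, on average: by that measure (under 40% early, over 60% late) it is early; where it lies on the way, in per cent of the stretch, is another measure. And how high is that saddle point? The climb comes out as a 6.7 kcal/mol barrier in electronic energy above the complex of the two partners at B3LYP-D3(BJ)/def2-SVP in the gas phase, beside a 10.5 kcal/mol barrier in electronic energy above the complex of the two partners at ωB97M-V/def2-TZVP//B3LYP-D3(BJ)/def2-SVP in the gas phase.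

Do C2-N3 and N6-C8 change together, or one after the other? Along the path N6-C8 lags behind C2-N3. Where on the stretch does each of them reach its midpoint? C2-N3 is half changed at 43% of the stretch of the path in which the bonds change. N6-C8 is half changed at 59% of that stretch. The path runs in one stage.

What do C2-N3 and N6-C8 look like further along? At 74% of the stretch of the path in which the bonds change the electronic energy at B3LYP-D3(BJ)/def2-SVP in the gas phase is 25.8 kcal/mol below the complex of the two partners, with C2-N3 at 1.47 Å (bond order 0.96), N6-C8 at 1.92 Å (0.65). At 74% of that stretch the path is not yet at its end: the energy there lies 28.3 kcal/mol above the minimum at the product end of the path. The calculation gives a reaction energy of -54.1 kcal/mol in electronic energy between the minima at the two ends of the path at B3LYP-D3(BJ)/def2-SVP in the gas phase.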